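`COC(OC)[C:7]1=[C:9](C(F)(F)F)[C@@H:8]2CC[C@H:4]1[C:2]2=[O:1]>>COC(OC)[C:7]1=[CH:4]CC[CH:8]=[C:9]1C(F)(F)F.[C-:2]#[O+:1]`

`CC(=O)OC[C:7]1=[C:9](C(F)(F)F)[C@H:8]2CC[C@@H:4]1[C:2]2=[O:1]>>CC(=O)OC[C:7]1=[CH:4]CC[CH:8]=[C:9]1C(F)(F)F.[C-:2]#[O+:1]`

Read from left to right, both reactions drawn here are of one class: each is a cheletropic loss of carbon monoxide from a cyclic ketone to a diene.

One group is all that differs between the two structures: C7 carries a dimethoxymethyl group in the dimethoxymethyl member and an acetoxymethyl group in the acetoxymethyl member. Everything else in the drawing is shared, so the rest of this account covers both. Each molecule is a bicyclic ketone: a six-membered carbon ring with a one-carbon carbonyl bridge across it. The ring also holds two neighbouring methylene groups. The bridge carbon C2 bears O1 and is bonded to the two ring-junction carbons, C4 and C8. The ring double bond is C9-C7, and C9 carries a trifluoromethyl group.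

C8-C2 and C4-C2 break, and no new bond forms between atoms that were apart. C2 comes away with O1 as carbon monoxide, and C2-O1 rises to a triple bond. In the ring left behind, C8-C9 rises to a double bond, C7-C4 rises to a double bond and C9-C7 drops to a single bond. C7 itself is in neither breaking bond, but it is directly bonded to C4, so the varied group stands on the atom next to one that loses a bond. The products are carbon monoxide and a cyclohexadiene that bears the varied group and the trifluoromethyl group on neighbouring ring carbons.

Both members' barriers are counted from the reactant at its lowest located minimum; two barriers that lie 1.0 kcal/mol or less apart count as too close to call; both kinds of energy rest on the geometries computed at B3LYP-D3(BJ)/def2-SVP, and the harmonic frequencies are computed there too; the level B3LYP-D3(BJ)/def2-SVP and the gas phase apply to every barrier here; 298.15 K and 1 atm, ideal gas, are the conditions of the free energies.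

The dimethoxymethyl member comes to a barrier of 34.5 kcal/mol in electronic energy, the acetoxymethyl member to one of 34.8 kcal/mol; the gap, 0.3 kcal/mol, is too close to call.

In free energy the calculation gives 32.6 kcal/mol for the dimethoxymethyl member and 31.2 kcal/mol for the acetoxymethyl member; between the two lies a gap of 1.4 kcal/mol, the acetoxymethyl member being the lower.

The dimethoxymethyl member's barrier moves by -1.9 kcal/mol from electronic energy to free energy, the acetoxymethyl member's by -3.6 kcal/mol; the gap between the two, counted as the acetoxymethyl member's barrier less the dimethoxymethyl member's, changes from +0.3 kcal/mol to -1.4 kcal/mol, by 1.7 kcal/mol.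

With 320 pairs of 264 reactions of this class counted, the median size of a barrier's move is 3.0 kcal/mol, that of a gap's move 0.3 kcal/mol; 0.8 kcal/mol or less is the move of eight gaps in ten; among the 131 pairs with a called gap in electronic energy the order is the same in free energy for 111, the other way round for none and too close to call for 20; this pair is among those counted.

Turning to a further pair of the class, the gap in free energy is usually found within 0.8 kcal/mol of the gap in electronic energy; the barriers themselves move at least twice as far: 3.0 kcal/mol in the median against 0.3 kcal/mol; the 0.8 kcal/mol comes from the spread of the gaps' moves and says nothing of the error of the harmonic treatment.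

For this pair the gap's move is 1.7 kcal/mol: beyond the 0.8 kcal/mol that covers eight cases of ten; in electronic energy the two are too close to call; in free energy the acetoxymethyl member has the lower barrier.

How often such an estimate holds was counted on some computed cases of the class; for further cases it may hold less often.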